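I read the groups off the drawing: `C/[N+:1]([CH2-:8])=[CH:7]/[C:3](C)=O.CS[C:6]#[C:2]C>>CS[C:6]1=[C:2](C)[CH2:8][N:1](C)[C@@H:7]1[C:3](C)=O`. C7 carries an acetyl group through C3. C8 is a bare methylene end. N1 sits between them and carries a methyl group. On the alkyne, C6 carries the methylthio group and C2 a methyl group. Two bonds must form, C7-C6 and C8-C2. The product holds a five-membered ring. The step drawn here, read from left to right, is a 1,3-dipolar cycloaddition of an azomethine ylide to an alkyne.

What should these structures do? The forecaster reasoned that this ylide should be a highly reactive dipole. It reasoned that the frontier gap to the partner should be small. The forecaster judged an alkyne to be a poorer partner than an alkene, since the new bonds would form at linear carbons. The forecaster assumed that two substituents on the alkyne would add a further cost. It concluded that a real barrier should remain. The forecaster reasoned that two pi bonds would be traded for two strong carbon-carbon sigma bonds. It expected that trade to dominate the reaction energy. It expected the product to keep a conjugated double bond, which is mistaken apart from overlap with a sulfur lone pair, since the saturated C7 cuts the C2-C6 double bond off from the carbonyl group.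

Now I commit to numbers. What follows is electronic energy at ωB97M-V/def2-TZVP on geometries from B3LYP-D3(BJ)/def2-SVP in the gas phase, with each barrier counted from the separated molecules, wherever nothing else is named. I start with the bare climb to the saddle point. It comes out as a barrier of 5.5 kcal/mol at ωB97M-V/def2-TZVP//B3LYP-D3(BJ)/def2-SVP in the gas phase, in electronic energy, above the separated molecules. The blind forecast of 9.0 kcal/mol for the barrier in electronic energy above the separated molecules at ωB97M-V/def2-TZVP//B3LYP-D3(BJ)/def2-SVP in the gas phase lies 3.5 kcal/mol over the calculated value.

Zero-point energy is my next term. With it, the calculation gives a barrier of 6.6 kcal/mol at ωB97M-V/def2-TZVP//B3LYP-D3(BJ)/def2-SVP in the gas phase, in electronic energy with zero-point energy, above the separated molecules. Enthalpy is the next kind. I write down a barrier of 6.2 kcal/mol at ωB97M-V/def2-TZVP//B3LYP-D3(BJ)/def2-SVP in the gas phase, in enthalpy, above the separated molecules. Free energy comes after that. I get a barrier of 19.6 kcal/mol at ωB97M-V/def2-TZVP//B3LYP-D3(BJ)/def2-SVP in the gas phase, in free energy (harmonic, 1 atm), above the separated molecules. Then the low modes. Their treatment brings me to a barrier of 20.2 kcal/mol at ωB97M-V/def2-TZVP//B3LYP-D3(BJ)/def2-SVP in the gas phase, in free energy (low modes after Grimme, 1 atm), above the separated molecules.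

The standard state comes next. The standard state of a free energy for dissolved molecules is the reference concentration at which each species is counted. I switch the reference and note a barrier of 17.7 kcal/mol at ωB97M-V/def2-TZVP//B3LYP-D3(BJ)/def2-SVP in the gas phase, in free energy (harmonic, 1 M), above the separated molecules. The other treatment of the low modes stands at a barrier of 18.3 kcal/mol at ωB97M-V/def2-TZVP//B3LYP-D3(BJ)/def2-SVP in the gas phase, in free energy (low modes after Grimme, 1 M), above the separated molecules.

Now the starting point of the count. Every barrier so far stood on the separated molecules. The two partners also form a complex, and I move my zero there. I now have a barrier of 12.8 kcal/mol at ωB97M-V/def2-TZVP//B3LYP-D3(BJ)/def2-SVP in the gas phase, in electronic energy, above the complex of the two partners. For free energy on that zero I have a barrier of 14.5 kcal/mol at ωB97M-V/def2-TZVP//B3LYP-D3(BJ)/def2-SVP in the gas phase, in free energy (harmonic, 1 atm), above the complex of the two partners.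

Last, where the step leads. I find a -72.6 kcal/mol reaction energy at ωB97M-V/def2-TZVP//B3LYP-D3(BJ)/def2-SVP in the gas phase, in electronic energy, between the separate, relaxed molecules of the two sides. The blind forecast of -60.0 kcal/mol for the reaction energy in electronic energy between the separate, relaxed molecules of the two sides at ωB97M-V/def2-TZVP//B3LYP-D3(BJ)/def2-SVP in the gas phase lies 12.6 kcal/mol over the calculated value. I also find a -61.0 kcal/mol reaction energy at ωB97M-V/def2-TZVP//B3LYP-D3(BJ)/def2-SVP in the gas phase, in electronic energy, between the minima at the two ends of the path. I note a -55.5 kcal/mol reaction energy at B3LYP-D3(BJ)/def2-SVP in the gas phase, in electronic energy, between the minima at the two ends of the path.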